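Trust nothing yet. Start at the reactant end of the path, with only the drawn structures in hand: `COC(=O)[C:8]#[N+:9][N-:3]C.CC[N:1]=[C:6]=S>>CC[n:1]1[c:8](C(=O)OC)[n:9][n:3](C)[c:6]1=S`. Read the left side atom by atom. In `COC(=O)[C:8]#[N+:9][N-:3]C` the ester group stands on C8, C8 is triple-bonded to N9, and N9 is bonded to N3, which carries a methyl group. N9 bears a formal positive charge and N3 a formal negative charge. In `CC[N:1]=[C:6]=S` the ethyl group stands on N1, N1 is double-bonded to C6, and C6 is double-bonded to sulfur. The two molecules are separate on this side of the arrow.

The step drawn here, read from left to right, is a 1,3-dipolar cycloaddition of a nitrile imine to an isothiocyanate. This way round at the carbon-nitrogen double bond is one of several ways in which these two partners could add: at either double bond of the isothiocyanate group, and either way round at each; calculation alone does not settle which way such partners take in an experiment.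

Now check the right side of the drawing. Two bonds form: C8-N1 and N3-C6. The product holds a five-membered ring, and going round it one meets N1, C8, N9, N3 and C6. The links N1-C6, C8-N9 and N9-N3 are drawn on both sides; on the right they stand inside the ring. The ethyl group has stayed on N1, the methyl group on N3, the ester group on C8, and the sulfur atom on C6, outside the ring. N9 carries no group at all, and the formal charges of the left side are gone. A drawing gives connections alone: heights and distances have to come from the calculation.

What follows is electronic energy at B3LYP-D3(BJ)/def2-SVP in the gas phase, with each barrier counted from the complex of the two partners, wherever nothing else is named. By bond order is meant the Wiberg bond order in the IAO basis.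

Take the pairs C8 and N1, N3 and C6: how far apart are they, and at what energy, where the stretch of changing bonds opens? The point at 4% of the stretch of the path in which the bonds change has an electronic energy at B3LYP-D3(BJ)/def2-SVP in the gas phase of 12.6 kcal/mol above the complex of the two partners, with 2.55 Å for C8-N1 (bond order 0.06), 2.49 Å for N3-C6 (0.08).

Where, then, does the transition state lie? The transition state lies at 31% of the stretch of the path in which the bonds change. And how high does that saddle point stand? The climb comes out as a barrier of 16.5 kcal/mol at B3LYP-D3(BJ)/def2-SVP in the gas phase, in electronic energy, above the complex of the two partners. Beside it stands a barrier of 19.6 kcal/mol at ωB97M-V/def2-TZVP//B3LYP-D3(BJ)/def2-SVP in the gas phase, in electronic energy, above the complex of the two partners.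

How far have the two forming bonds come at that saddle point? The two forming bonds have made 19% of their change in bond order at the transition state, on average: by that measure (under 40% early, over 60% late) it is early; where it lies on the way, in per cent of the stretch, is another measure. The path has a single stage.

What do C8-N1 and N3-C6 measure where the stretch closes? The point at 100% of the stretch of the path in which the bonds change has an electronic energy at B3LYP-D3(BJ)/def2-SVP in the gas phase of 49.8 kcal/mol below the complex of the two partners, with 1.50 Å for C8-N1 (bond order 1.09), 1.43 Å for N3-C6 (1.14). The point at 100% of that stretch is not the path's end: its energy stands 24.7 kcal/mol above the minimum at the product end of the path. The whole path carries a reaction energy of -74.5 kcal/mol at B3LYP-D3(BJ)/def2-SVP in the gas phase, in electronic energy, between the minima at the two ends of the path.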